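`COc1cccc(/[N:5]=[CH:4]/[O:6][c:9]2ccccc2)c1>>COc1cccc([N:5]([CH:4]=[O:6])[c:9]2ccccc2)c1`

`Fc1ccccc1/[N:5]=[CH:4]/[O:6][c:9]1ccccc1>>Fc1ccccc1[N:5]([CH:4]=[O:6])[c:9]1ccccc1`

As drawn, from left to right, either reaction is a Chapman rearrangement.

Single change: the aryl ring on N5 carries a methoxy group in the 3-methoxyphenyl member and a fluorine atom in the 2-fluorophenyl member. The rest of the two structures is the same, atom for atom.

Each reactant is a chain: substituted aryl ring, N5, C4, O6, unsubstituted phenyl ring. N5 has a double bond to C4. C4 holds one hydrogen and a single bond to O6. O6 is bonded to C9, a carbon of the unsubstituted phenyl ring.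

Bond changes, the same for both reactions: C9-N5 forms and C9-O6 breaks, which takes the unsubstituted phenyl ring from O6 to N5. C4-N5 drops to a single bond, and O6-C4 rises to a double bond.

Where the group sits: N5 gains a bond, and the ring carbon attached to N5 is next to that reacting atom and carries no substituent. The changed group stands further off, on neither a reacting atom nor a neighbour of one. In the 2-fluorophenyl member, the fluorine is on the ring carbon directly beside the attachment carbon, ortho to N5. In the 3-methoxyphenyl member, the methoxy group is two ring bonds from the attachment carbon, meta to N5.

Products: both are formamides. N5 ends up bonded to the formyl carbon C4, to C9 of the phenyl ring, and to the substituted aryl ring.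

Both levels are asked on one set of geometries, optimised at B3LYP-D3(BJ)/def2-SVP; electronic energy and the gas phase hold for every barrier here; which barrier is the lower is said only for gaps over 1.0 kcal/mol; either member's barrier starts from the reactant at its lowest located minimum.

The 3-methoxyphenyl member comes to a barrier of 46.1 kcal/mol at B3LYP/def2-SVP, the 2-fluorophenyl member to one of 44.7 kcal/mol; the 2-fluorophenyl member's is the lower by 1.4 kcal/mol.

The barriers at B3LYP-D3(BJ)/def2-SVP are 44.1 kcal/mol for the 3-methoxyphenyl member and 43.1 kcal/mol for the 2-fluorophenyl member; with 1.0 kcal/mol between the two, the barriers are too close to call.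

Set against B3LYP/def2-SVP, B3LYP-D3(BJ)/def2-SVP moves the 3-methoxyphenyl member's barrier by -2.0 kcal/mol and the 2-fluorophenyl member's by -1.6 kcal/mol; the 2-fluorophenyl member's barrier less the 3-methoxyphenyl member's makes a gap of -1.4 kcal/mol before the change and of -1.0 kcal/mol after, a move of 0.4 kcal/mol.

Across 178 counted pairs of 132 reactions in this class, the median size of a barrier's move is 0.2 kcal/mol, that of a gap's move 0.2 kcal/mol; 0.8 kcal/mol or less holds for eight of ten gaps; among the 94 pairs with a called gap at B3LYP/def2-SVP the order is the same at B3LYP-D3(BJ)/def2-SVP for 86, the other way round for none and too close to call for 8; this pair is among those counted.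

Where a further pair of the class comes in, the gap at B3LYP-D3(BJ)/def2-SVP is usually found within 0.8 kcal/mol of the gap at B3LYP/def2-SVP; a barrier by itself moves by 0.2 kcal/mol in the median, no further than a gap (0.2 kcal/mol); these numbers leave aside how near either level comes to the truth.

Worked on this pair: a move of 0.4 kcal/mol, within the 0.8 kcal/mol that eight of ten keep; the pair's order, called at B3LYP/def2-SVP, comes too close to call at B3LYP-D3(BJ)/def2-SVP.

How often such an estimate holds was counted on some computed cases of the class; for further cases it may hold less often.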